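Let's start at the board and look at what is drawn: `Cl[C:6]1=[CH:4]C[CH:3]=[CH:8]1.FC(F)C[CH:9]=[O:2]>>FC(F)C[C@H:9]1[C@@H:4]2C[C@@H:3]([CH:8]=[C:6]2Cl)[O:2]1`. On the left you have a five-membered ring with a chlorine on C6, the carbon right next to C4. C4 and C3 are linked through the ring's methylene group. On the right, C9 is the aldehyde carbon, double-bonded to O2, and it carries a methylene group that leads on to a difluoromethyl group. Which bonds must change? C4-C9 forms and C3-O2 forms. C9-O2, C4-C6 and C8-C3 each drop to a single bond, and C6-C8 rises to a double bond.

As drawn, from left to right, this step is a hetero-Diels-Alder reaction of a diene with a heterodienophile. At the transition state the reacting atoms form a ring of six atoms, and the shape is endo.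

How hard should this be? The forecaster reasoned that a carbonyl group would be a poor partner, with a strong double bond and low-lying pi orbitals giving weak overlap. The forecaster thought the chlorine would do little to help the diene. The difluoromethyl group was expected to make C9 a bit more electrophilic and to help slightly. The forecaster concluded that the barrier would stand distinctly above that of a carbon-carbon dienophile with the same diene. For the overall energy, trading two pi bonds for two sigma bonds should release energy. The new bicyclic frame and the lost diene conjugation were expected to limit the gain. The strong new carbon-oxygen sigma bond should still keep the step downhill.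

Now let's fix our terms: the level is ωB97M-V/def2-TZVP//B3LYP-D3(BJ)/def2-SVP in the gas phase, the energies are given in electronic energy and a barrier is counted from the separated molecules, unless something else is named. For this saddle point the calculation gives a 17.0 kcal/mol barrier in electronic energy above the separated molecules at ωB97M-V/def2-TZVP//B3LYP-D3(BJ)/def2-SVP in the gas phase. The blind forecast of 28.0 kcal/mol for the barrier in electronic energy above the separated molecules at ωB97M-V/def2-TZVP//B3LYP-D3(BJ)/def2-SVP in the gas phase was 11.0 kcal/mol too high.

Where do you start counting? Start from the complex and you get a 23.5 kcal/mol barrier in electronic energy above the complex of the two partners at ωB97M-V/def2-TZVP//B3LYP-D3(BJ)/def2-SVP in the gas phase. How far apart do the two zeros lie? Counted from the complex of the two partners the barrier in electronic energy at B3LYP-D3(BJ)/def2-SVP in the gas phase is 9.2 kcal/mol higher than counted from the separated molecules. Keep basis-set superposition in mind: with a double-zeta basis, partners that sit close use each other's basis functions, so the complex and the saddle point both come out a few kcal/mol too low relative to the separated molecules.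

Now keep the structures and change the method. Level after level on the same structures (the saddle point and the minima on both sides, from B3LYP-D3(BJ)/def2-SVP), the barrier in electronic energy above the separated molecules in the gas phase reads 13.1 kcal/mol at B3LYP-D3(BJ)/def2-SVP, 12.6 kcal/mol at B3LYP-D3(BJ)/6-31G(d), 16.7 kcal/mol at B3LYP-D3(BJ)/def2-TZVP and 17.0 kcal/mol at ωB97M-V/def2-TZVP. Compare two of these with the reference. With B3LYP-D3(BJ)/def2-SVP as the reference, B3LYP-D3(BJ)/6-31G(d)//B3LYP-D3(BJ)/def2-SVP moves the barrier, counted from the separated molecules, by no more than 0.5 kcal/mol, in electronic energy in the gas phase: the two values count as about the same. With B3LYP-D3(BJ)/def2-SVP as the reference, B3LYP-D3(BJ)/def2-TZVP//B3LYP-D3(BJ)/def2-SVP gives a barrier, counted from the separated molecules, that is 3.6 kcal/mol higher, in electronic energy in the gas phase.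

What about a surrounding medium? Take toluene first. Going from the gas phase to a conductor-like polarizable continuum model of toluene at B3LYP-D3(BJ)/def2-SVP, in electronic energy, moves the barrier, counted from the separated molecules, by 0.8 kcal/mol: the two values count as about the same. Going from the gas phase to the SMD (solvation model based on density) continuum model of toluene at B3LYP-D3(BJ)/def2-SVP, in electronic energy, raises the barrier, counted from the separated molecules, by 1.6 kcal/mol. Acetonitrile comes next. Going from the gas phase to a conductor-like polarizable continuum model of acetonitrile at B3LYP-D3(BJ)/def2-SVP, in electronic energy, raises the barrier, counted from the separated molecules, by 1.5 kcal/mol. Going from the gas phase to the SMD (solvation model based on density) continuum model of acetonitrile at B3LYP-D3(BJ)/def2-SVP, in electronic energy, raises the barrier, counted from the separated molecules, by 2.3 kcal/mol.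

Where does the step lead? The path closes with a reaction energy that comes to -8.8 kcal/mol in electronic energy between the minima at the two ends of the path at ωB97M-V/def2-TZVP//B3LYP-D3(BJ)/def2-SVP in the gas phase. A second method gives a reaction energy that comes to -4.5 kcal/mol in electronic energy between the minima at the two ends of the path at B3LYP-D3(BJ)/def2-SVP in the gas phase. The separate molecules give a reaction energy that comes to -15.3 kcal/mol in electronic energy between the separate, relaxed molecules of the two sides at ωB97M-V/def2-TZVP//B3LYP-D3(BJ)/def2-SVP in the gas phase. The blind forecast of -12.0 kcal/mol for the reaction energy in electronic energy between the separate, relaxed molecules of the two sides at ωB97M-V/def2-TZVP//B3LYP-D3(BJ)/def2-SVP in the gas phase was 3.3 kcal/mol too high.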